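`CO[C:9]([C:6](C)=[CH2:7])=[CH2:3].FC(F)[CH:1]=[O:8]`

Bonds to make: C7-C1 and C3-O8, in `CO[C:9]([C:6](C)=[CH2:7])=[CH2:3].FC(F)[CH:1]=[O:8]>>CO[C:9]1=[C:6](C)[CH2:7][C@@H:1](C(F)F)[O:8][CH2:3]1`. C7 is the methylene end on C6, which carries the methyl group. C3 is the methylene end on C9, which carries the methoxy group. In the aldehyde, C1 carries the difluoromethyl group and O8 is the carbonyl oxygen. Nothing is drawn as breaking outright: C1-O8 drops to a single bond, C7-C6 drops to a single bond, C9-C3 drops to a single bond, and C6-C9 rises to a double bond. As drawn, from left to right, this step is a hetero-Diels-Alder reaction of a diene with a heterodienophile.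

At the saddle point the reacting atoms form a ring of six atoms, and the shape is exo, with difluoromethyl as the reference group. That saddle point and the minima on both sides were optimised at B3LYP-D3(BJ)/def2-SVP; each other level here is a single point on those geometries.

Open questions for later me: how high does the saddle point stand over the separated molecules, where does the ring product lie, and how far do these numbers differ from level to level? Unless something else is named, an energy here is an electronic energy at B3LYP-D3(BJ)/def2-SVP in the gas phase and a barrier is counted from the separated molecules.

Shifts come first, each taken from the geometry's own level, in an order that goes by the names of the levels. To open the series, in electronic energy in the gas phase, the change from B3LYP-D3(BJ)/def2-SVP to B3LYP/6-31G(d)//B3LYP-D3(BJ)/def2-SVP raises the barrier, counted from the separated molecules, by 5.6 kcal/mol. Second, in electronic energy in the gas phase, the change from B3LYP-D3(BJ)/def2-SVP to B3LYP-D3(BJ)/def2-TZVP//B3LYP-D3(BJ)/def2-SVP raises the barrier, counted from the separated molecules, by 4.8 kcal/mol. Third, in electronic energy in the gas phase, the change from B3LYP-D3(BJ)/def2-SVP to M06-2X/def2-TZVP//B3LYP-D3(BJ)/def2-SVP raises the barrier, counted from the separated molecules, by 7.4 kcal/mol. Fourth, in electronic energy in the gas phase, the change from B3LYP-D3(BJ)/def2-SVP to ωB97M-V/def2-TZVP//B3LYP-D3(BJ)/def2-SVP raises the barrier, counted from the separated molecules, by 7.3 kcal/mol. Fifth, in electronic energy in the gas phase, the change from B3LYP-D3(BJ)/def2-SVP to ωB97X-D/def2-SVP//B3LYP-D3(BJ)/def2-SVP raises the barrier, counted from the separated molecules, by 3.7 kcal/mol.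

Now the barriers themselves, in the same order. The reference number is a barrier that comes to 14.1 kcal/mol above the separated molecules, in electronic energy at B3LYP-D3(BJ)/def2-SVP in the gas phase. The series opens with a barrier that comes to 19.7 kcal/mol above the separated molecules, in electronic energy at B3LYP/6-31G(d)//B3LYP-D3(BJ)/def2-SVP in the gas phase. Second stands a barrier that comes to 18.9 kcal/mol above the separated molecules, in electronic energy at B3LYP-D3(BJ)/def2-TZVP//B3LYP-D3(BJ)/def2-SVP in the gas phase. Third stands a barrier that comes to 21.5 kcal/mol above the separated molecules, in electronic energy at M06-2X/def2-TZVP//B3LYP-D3(BJ)/def2-SVP in the gas phase. Fourth stands a barrier that comes to 21.4 kcal/mol above the separated molecules, in electronic energy at ωB97M-V/def2-TZVP//B3LYP-D3(BJ)/def2-SVP in the gas phase. Fifth stands a barrier that comes to 17.8 kcal/mol above the separated molecules, in electronic energy at ωB97X-D/def2-SVP//B3LYP-D3(BJ)/def2-SVP in the gas phase.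

Now the other end of the path, the ring product against the two starting molecules. The reference number here is a reaction energy that comes to -30.7 kcal/mol between the separate, relaxed molecules of the two sides, in electronic energy at B3LYP-D3(BJ)/def2-SVP in the gas phase. Again the series opens with a reaction energy that comes to -25.5 kcal/mol between the separate, relaxed molecules of the two sides, in electronic energy at B3LYP/6-31G(d)//B3LYP-D3(BJ)/def2-SVP in the gas phase. Second stands a reaction energy that comes to -23.2 kcal/mol between the separate, relaxed molecules of the two sides, in electronic energy at B3LYP-D3(BJ)/def2-TZVP//B3LYP-D3(BJ)/def2-SVP in the gas phase. Third stands a reaction energy that comes to -30.6 kcal/mol between the separate, relaxed molecules of the two sides, in electronic energy at M06-2X/def2-TZVP//B3LYP-D3(BJ)/def2-SVP in the gas phase. Fourth stands a reaction energy that comes to -29.8 kcal/mol between the separate, relaxed molecules of the two sides, in electronic energy at ωB97M-V/def2-TZVP//B3LYP-D3(BJ)/def2-SVP in the gas phase. Fifth stands a reaction energy that comes to -36.0 kcal/mol between the separate, relaxed molecules of the two sides, in electronic energy at ωB97X-D/def2-SVP//B3LYP-D3(BJ)/def2-SVP in the gas phase.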